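Look at the two molecules as drawn before you think about any energy. The first partner is `O[CH2:4][CH:7]=[O:5]`: the aldehyde carbon C7 carries its hydrogen and the oxygen O5, and next to it sits the methylene carbon C4, which bears a hydroxyl group. The second partner is `CC[N:2]=[CH2:3]`: the nitrogen N2 carries an ethyl group and is doubly bonded to the methylene end C3. The product is `[H]/[C-:7]=[O+:5]/[CH2:3][N:2](CC)[CH2:4]O`.

Which bonds must change? C4-N2 forms. O5-C3 forms. C4-C7 breaks. C3-N2 drops to a single bond. The reacting atoms close a ring of five atoms at the transition state, and in the drawn product C7 keeps only its hydrogen and O5 as neighbours, with a formal negative charge on C7 and a formal positive charge on O5.

What would you expect from these drawings alone? A forecaster who saw only the structures reasoned that nothing in the reactants makes this step easy. It reasoned that O5 is a weak nucleophile, that C3 is an unremarkable electrophile, and that cutting a carbon-carbon single bond to leave a two-coordinate carbon should be costly. The barrier was therefore expected to be very high. The forecaster judged the product to be a high-energy species, so the transition state should look like it and come late. On the sequence, the forecaster thought that O5 would reach C3 before anything else, since that would pair the nucleophilic atom of one partner with the electrophilic atom of the other. The forecaster pictured a charge-separated arrangement from which N2 would then pull C4 off C7. The profile was thus expected to flatten after the first event and to run in two stages.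

Now walk along the path. Two conventions come first. For the energies, barriers are counted from the complex of the two partners; unless something else is named they are given in electronic energy, in the gas phase, at B3LYP-D3(BJ)/def2-SVP. For the bonds, bond orders are Wiberg bond orders in the IAO basis and charges are IAO charges.

Where is the top, and how do the three bonds stand there? The calculation gives that at 34% of the stretch of the path in which the bonds change the electronic energy at B3LYP-D3(BJ)/def2-SVP in the gas phase is 94.0 kcal/mol above the complex of the two partners, with C4-N2 at 1.85 Å (bond order 0.53), O5-C3 at 2.34 Å (0.16), C4-C7 at 2.22 Å (0.36). On the position of this point: the blind forecast that the transition state would be late does not hold: judged by how far the bond changes have come, the transition state is central.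

How high is that? The calculation gives a barrier of 94.0 kcal/mol in electronic energy above the complex of the two partners at B3LYP-D3(BJ)/def2-SVP in the gas phase. With the second functional on the same geometry it gives a barrier of 101.6 kcal/mol in electronic energy above the complex of the two partners at ωB97M-V/def2-TZVP//B3LYP-D3(BJ)/def2-SVP in the gas phase. On the height: the blind forecast of 50.0 kcal/mol for the barrier in electronic energy above the complex of the two partners at B3LYP-D3(BJ)/def2-SVP in the gas phase came out 44.0 kcal/mol too low.

Next, keep your eye on the oxygen end of the ring. As for the two new bonds, along the path C4-N2 changes before O5-C3. On the sequence of oxygen attack and carbon-carbon cleavage: the blind forecast that O5-C3 would change before C4-C7 along the path does not hold: along the path O5-C3 lags behind C4-C7.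

Does the path pause anywhere between these events? On the shape of the profile: the forecast that the path would run in two stages does not hold: the path has a single stage.

Finally, go to the product end and look at the same three distances once again: the calculation gives that at 100% of the stretch of the path in which the bonds change the electronic energy at B3LYP-D3(BJ)/def2-SVP in the gas phase is 52.2 kcal/mol above the complex of the two partners, with C4-N2 at 1.45 Å (bond order 0.99), O5-C3 at 1.61 Å (0.70), C4-C7 at 3.11 Å (0.01).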